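Which oxygen ends up holding the hydrogen, and how far has that hydrogen travelled at the saddle point?

I write the step down: `[CH2:8]=[O+:5][O-:2].CC(=O)OCCCCC[OH:4]>>CC(=O)OCCCCC[O:4][CH2:8][O:5][OH:2]`. As drawn, from left to right, this step is an addition of the O-H bond of a single water or alcohol molecule across a carbonyl oxide, computed in the gas phase. Partner A is `[CH2:8]=[O+:5][O-:2]`, which bears O2, O5 and C8, and partner B is `CC(=O)OCCCCC[OH:4]`, which bears O4 and H4.

I take the drawing apart. In partner A, C8 is a methylene end, double-bonded to O5. O5 carries a formal plus charge, and O2 carries a formal minus charge. In partner B, O4 is a hydroxyl oxygen at one end of a chain of five carbons. An ester group sits at the other end, away from the reacting atoms.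

Now I list the changes. C8-O4 forms. O2-H4 forms. O4-H4 breaks. C8-O5 drops to a single bond. The product has O4 joined to C8, then O5, then O2, with the former H4 on O2. That answers the first half of my question.

The open points remain. How long are these bonds at the saddle point? Which has come furthest? Which partner gives electrons?

I go to the geometry. The optimised structure has 2.05 Å for C8-O4 and 1.62 Å for O2-H4 and 1.03 Å for O4-H4 at the transition state. I compare the two bonds to H4: O4-H4 at the transition state, 1.03 Å, is shorter than O2-H4, 1.62 Å.

Next I need progress along each bond. The charges are IAO charges and the bond orders are of Wiberg's kind, in the IAO basis, at B3LYP-D3(BJ)/def2-SVP. C8-O4 has covered 29% of the way to its product bond order at the transition state, O2-H4 has covered 14% of the way to its product bond order, and O4-H4 has covered 12% of the way to its product bond order. C8-O4 is further along than O4-H4 at the transition state. At the transition state, O2-H4 and O4-H4 are about equally far along.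

Where does that place the saddle point on the path? On average the three forming and breaking bonds stand at 18% of their change in bond order at the transition state, and this is an early transition state. The path has a single stage.

Now the electrons. I check the frontier orbitals, and the gap from the HOMO of partner B to the LUMO of partner A at B3LYP-D3(BJ)/def2-SVP, 4.3 eV, is smaller than the gap from the HOMO of partner A to the LUMO of partner B at B3LYP-D3(BJ)/def2-SVP, 6.4 eV. I follow the charge as well: partner B has given up 0.09 e of charge at the transition state, and partner A has taken up 0.09 e of charge at the transition state. For the attacking oxygen I set -0.55 e on O4 at the reactant end of the path beside -0.46 e on O4 at the transition state.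

How high is the barrier? What follows is electronic energy at B3LYP-D3(BJ)/def2-TZVP on geometries from B3LYP-D3(BJ)/def2-SVP in the gas phase, with each barrier counted from the separated molecules, wherever nothing else is named. The calculation gives a -8.0 kcal/mol barrier at B3LYP-D3(BJ)/def2-TZVP//B3LYP-D3(BJ)/def2-SVP in the gas phase, in electronic energy, above the separated molecules, and beside it stands a 2.6 kcal/mol barrier at B3LYP-D3(BJ)/def2-TZVP//B3LYP-D3(BJ)/def2-SVP in the gas phase, in electronic energy, above the complex of the two partners. Counted from the separated molecules this barrier is negative: the two first bind to a complex 10.6 kcal/mol below them, and the saddle point still lies below where they started.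

Where does the step end? I close with a reaction energy of -54.6 kcal/mol at B3LYP-D3(BJ)/def2-TZVP//B3LYP-D3(BJ)/def2-SVP in the gas phase, in electronic energy, between the separate, relaxed molecules of the two sides. For steps of this kind the more reliable ωB97M-V/def2-TZVP puts the reaction energy about 8 kcal/mol lower than B3LYP-D3(BJ)/def2-TZVP does, which would make it about -63 kcal/mol for this step.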